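Two bonds have to break in `c1ccc([C:8]2=[CH:6][C:7](=[O:2])[C:1](=[O:4])[N:5]2c2cccnc2)cc1>>c1ccc(/[C:8]([CH:6]=[C:7]=[O:2])=[N:5]\c2cccnc2)cc1.[C-:1]#[O+:4]`, N5-C1 and C1-C7. No bond forms between atoms that were apart. Let us read the left-hand side slowly. The reactant is a five-membered ring with one nitrogen and four carbons. N5 carries the pyridine ring, C8 carries the phenyl group, and C1 and C7 are neighbouring carbonyl carbons. C1 is bonded to N5 and C7, and it holds O4. Cut both of those ring bonds and C1 leaves with O4 as carbon monoxide. What remains is an open chain. On the right-hand side, N5-C8 rises to a double bond, C6-C8 drops to a single bond, C7-C6 rises to a double bond, and C1-O4 rises to a triple bond.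

As drawn, from left to right, this step is a loss of carbon monoxide from a pyrrole-2,3-dione to an imidoylketene.

How high is the saddle point on the way there? And when we quote that height, which kind of energy, which level and which medium do we mean? We need one convention on the board. Unless something else is named, an energy here is an electronic energy at ωB97M-V/def2-TZVP on geometries from B3LYP-D3(BJ)/def2-SVP in the gas phase, and a barrier is counted from the minimum at the reactant end of the path. The step has to cross a barrier of 39.8 kcal/mol in electronic energy above the minimum at the reactant end of the path at ωB97M-V/def2-TZVP//B3LYP-D3(BJ)/def2-SVP in the gas phase.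

Now we keep the saddle point and the two ends, and we change what we count. Zero-point energy is the vibrational energy that a molecule keeps even in the lowest state of each of its vibrations. With it, we write a barrier of 36.5 kcal/mol in electronic energy with zero-point energy above the minimum at the reactant end of the path at ωB97M-V/def2-TZVP//B3LYP-D3(BJ)/def2-SVP in the gas phase. Next on the board goes a barrier of 37.3 kcal/mol in enthalpy above the minimum at the reactant end of the path at ωB97M-V/def2-TZVP//B3LYP-D3(BJ)/def2-SVP in the gas phase. For free energy we have a barrier of 34.9 kcal/mol in free energy (harmonic, 1 atm) above the minimum at the reactant end of the path at ωB97M-V/def2-TZVP//B3LYP-D3(BJ)/def2-SVP in the gas phase. What do the low modes do to that number? Their treatment after Grimme brings a barrier of 35.5 kcal/mol in free energy (low modes after Grimme, 1 atm) above the minimum at the reactant end of the path at ωB97M-V/def2-TZVP//B3LYP-D3(BJ)/def2-SVP in the gas phase. And the standard state? The harmonic treatment gives a barrier of 34.9 kcal/mol in free energy (harmonic, 1 M) above the minimum at the reactant end of the path at ωB97M-V/def2-TZVP//B3LYP-D3(BJ)/def2-SVP in the gas phase. The low modes after Grimme give a barrier of 35.5 kcal/mol in free energy (low modes after Grimme, 1 M) above the minimum at the reactant end of the path at ωB97M-V/def2-TZVP//B3LYP-D3(BJ)/def2-SVP in the gas phase.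

What happens when the geometries stay as they are and the level changes? The barrier in electronic energy above the minimum at the reactant end of the path in the gas phase, always with the saddle point and the minima on both sides as optimised at B3LYP-D3(BJ)/def2-SVP, comes to 40.5 kcal/mol at B3LYP-D3(BJ)/def2-SVP, 38.5 kcal/mol at B3LYP/6-31G(d), 41.4 kcal/mol at M06-2X/6-31G(d) and 39.8 kcal/mol at ωB97M-V/def2-TZVP. Two shifts against the geometry's own level go up beside these. In electronic energy in the gas phase, the change from B3LYP-D3(BJ)/def2-SVP to B3LYP/6-31G(d)//B3LYP-D3(BJ)/def2-SVP lowers the barrier, counted from the minimum at the reactant end of the path, by 2.0 kcal/mol. In electronic energy in the gas phase, the change from B3LYP-D3(BJ)/def2-SVP to M06-2X/6-31G(d)//B3LYP-D3(BJ)/def2-SVP moves the barrier, counted from the minimum at the reactant end of the path, by 0.9 kcal/mol, which counts as about the same.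

What happens once a continuum surrounds the molecule? We have two media here, each with two models. Going from the gas phase to a conductor-like polarizable continuum model of toluene at B3LYP-D3(BJ)/def2-SVP, in electronic energy, raises the barrier, counted from the minimum at the reactant end of the path, by 2.4 kcal/mol. Going from the gas phase to the SMD (solvation model based on density) continuum model of toluene at B3LYP-D3(BJ)/def2-SVP, in electronic energy, raises the barrier, counted from the minimum at the reactant end of the path, by 4.0 kcal/mol. Going from the gas phase to a conductor-like polarizable continuum model of acetonitrile at B3LYP-D3(BJ)/def2-SVP, in electronic energy, raises the barrier, counted from the minimum at the reactant end of the path, by 4.4 kcal/mol. Going from the gas phase to the SMD (solvation model based on density) continuum model of acetonitrile at B3LYP-D3(BJ)/def2-SVP, in electronic energy, raises the barrier, counted from the minimum at the reactant end of the path, by 6.0 kcal/mol.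

Where does the step lead? The step has a reaction energy of 32.5 kcal/mol in electronic energy between the minima at the two ends of the path at B3LYP-D3(BJ)/def2-SVP in the gas phase. The step shows a reaction energy of 24.3 kcal/mol in electronic energy between the minima at the two ends of the path at ωB97M-V/def2-TZVP//B3LYP-D3(BJ)/def2-SVP in the gas phase.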